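`CS[C:6](=[S:2])[O:8][C:9](C)(C)[CH3:7]`

Let me start with the bonds. H7-S2 forms. H7-C7 breaks. C9-O8 breaks. That is what the drawn structures demand of `CS[C:6](=[S:2])[O:8][C:9](C)(C)[CH3:7]`.

I trace the atoms. H7 sits on C7, a methyl carbon. C7 is joined to C9, the quaternary carbon. C9 carries O8. O8 is joined to C6, and C6 holds S2 by a double bond. So the chain runs H7, C7, C9, O8, C6, S2. Six atoms. If H7 passes to S2, the chain closes on itself. At the saddle point the reacting atoms form a ring of six atoms.

Now the rest of the bookkeeping. C7-C9 rises to a double bond. O8-C6 rises to a double bond. C6-S2 drops to a single bond. Three bonds made or broken, three bonds shifted in order. I check the products. One fragment is `CS[C:6](=[O:8])[SH:2]`, with the former H7 now on S2 and O8 doubly bound to C6. The other is `[CH2:7]=[C:9](C)C`, with C7 as its methylene end. The atoms balance. Good.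

The saddle point and the minima on both sides were optimised at B3LYP-D3(BJ)/def2-SVP. Every other level is a single point on those geometries. I fix that and move on.

What is open? How high is the barrier at the geometry's own level? What do the other levels give for the same saddle point? How much does the number move from one level to the next, and which way?

I need an energy, so I set the convention: what follows is electronic energy at B3LYP-D3(BJ)/def2-SVP in the gas phase wherever nothing else is named, with each barrier counted from the reactant at its lowest located minimum.

Barriers now. For the climb to the ring, the calculation gives this result: with the saddle point and the minima on both sides kept as optimised at B3LYP-D3(BJ)/def2-SVP, the barrier in electronic energy above the reactant at its lowest located minimum in the gas phase comes to 29.3 kcal/mol at B3LYP/def2-SVP, 27.5 kcal/mol at B3LYP-D3(BJ)/def2-TZVP, 39.0 kcal/mol at M06-2X/def2-SVP, 32.2 kcal/mol at PBE0-D3(BJ)/def2-SVP, 33.4 kcal/mol at ωB97X-D/def2-TZVP and 29.7 kcal/mol at B3LYP-D3(BJ)/def2-SVP.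

The reaction energies get their own moment. At the geometry's own level the calculation gives a reaction energy of 15.0 kcal/mol in electronic energy between the separate, relaxed molecules of the two sides at B3LYP-D3(BJ)/def2-SVP in the gas phase. With the triple-zeta basis it gives a reaction energy of 9.4 kcal/mol in electronic energy between the separate, relaxed molecules of the two sides at B3LYP-D3(BJ)/def2-TZVP//B3LYP-D3(BJ)/def2-SVP in the gas phase.

Now the shifts, in the same order of levels. I begin with the dispersion term: at B3LYP-D3(BJ)/def2-SVP, in electronic energy, the D3(BJ) dispersion term moves the barrier, counted from the reactant at its lowest located minimum, by 0.4 kcal/mol, which counts as about the same. Next the basis set, same functional: going from B3LYP-D3(BJ)/def2-SVP to B3LYP-D3(BJ)/def2-TZVP//B3LYP-D3(BJ)/def2-SVP, in electronic energy in the gas phase, lowers the barrier, counted from the reactant at its lowest located minimum, by 2.2 kcal/mol. Then I change the functional and keep the basis of the geometry: going from B3LYP-D3(BJ)/def2-SVP to M06-2X/def2-SVP//B3LYP-D3(BJ)/def2-SVP, in electronic energy in the gas phase, raises the barrier, counted from the reactant at its lowest located minimum, by 9.4 kcal/mol. On to the next functional: going from B3LYP-D3(BJ)/def2-SVP to PBE0-D3(BJ)/def2-SVP//B3LYP-D3(BJ)/def2-SVP, in electronic energy in the gas phase, raises the barrier, counted from the reactant at its lowest located minimum, by 2.6 kcal/mol. One level remains, and there going from B3LYP-D3(BJ)/def2-SVP to ωB97X-D/def2-TZVP//B3LYP-D3(BJ)/def2-SVP, in electronic energy in the gas phase, raises the barrier, counted from the reactant at its lowest located minimum, by 3.8 kcal/mol.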